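`[CH:7]#[N+:2][NH-:1].C[C:9](C)=[CH2:5]>>C[C:9]1(C)[CH:7]=[N:2][NH:1][CH2:5]1`

`[CH:7]#[N+:2][NH-:1].CC(=O)[C:9](C)=[CH2:5]>>CC(=O)[C@@:9]1(C)[CH:7]=[N:2][NH:1][CH2:5]1`

The two reactions shown share their class: either one, taken from left to right as drawn, is a 1,3-dipolar cycloaddition of a nitrile imine to an alkene.

In the methyl member and the acetyl member alike, the left-hand side holds two molecules: the nitrile imine, a chain C7, N2, N1 with a formal positive charge on N2 and a formal negative charge on N1, and an alkene whose double bond joins C9 to the methylene end C5. The right-hand side of each member holds one molecule, a five-membered ring of C9, C7, N2, N1 and C5. Two bonds are new there: C7-C9 forms, and N1-C5 forms. C9-C5 drops to a single bond, C7-N2 is a double bond in place of the triple bond of the left-hand side, and the two formal charges are gone. One group differs between the members: a methyl group on C9 in the methyl member, an acetyl group on C9 in the acetyl member. On each side it sits directly on C9, an atom whose bonds change: on the left on the alkene carbon, on the right on the ring carbon bonded to C7 and C5.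

One definition serves both members: right-hand side less left-hand side, taken between the separate, relaxed molecules of the two sides; lower means more negative or less positive, and a lower member is named only where the two differ by more than 1.0 kcal/mol; the four numbers rest on the structures optimised at B3LYP-D3(BJ)/def2-SVP; neither the kind of energy nor the medium changes: each number is an electronic reaction energy in the gas phase.

The methyl member has a reaction energy of -54.3 kcal/mol at B3LYP/def2-SVP, the acetyl member one of -52.4 kcal/mol; the difference comes to 1.9 kcal/mol, and the lower value belongs to the methyl member.

Taken at B3LYP-D3(BJ)/def2-SVP, the reaction energy is -60.1 kcal/mol in the methyl member's case and -59.0 kcal/mol in the acetyl member's: the methyl member is lower in reaction energy by 1.1 kcal/mol.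

The acetyl member's reaction energy less the methyl member's equals the energy of an exchange on paper, in which the acetyl member's reaction runs forwards and the methyl member's backwards.

Putting B3LYP-D3(BJ)/def2-SVP in place of B3LYP/def2-SVP shifts the methyl member's reaction energy by -5.8 kcal/mol and the acetyl member's by -6.6 kcal/mol: the difference goes from +1.9 kcal/mol to +1.1 kcal/mol, a change of 0.8 kcal/mol.

For this class the count runs over 149 pairs, which draw on 178 reactions: this change of level shifts a reaction energy by 7.2 kcal/mol and the difference within a pair by 0.6 kcal/mol, median sizes; in eight pairs out of ten the difference changes by at most 1.2 kcal/mol; a lower member is named at B3LYP/def2-SVP in 101 pairs; at B3LYP-D3(BJ)/def2-SVP that member stays lower in 89, gives way in 2, and the call is too close in 10; this pair is part of that count.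

If the pair is a new one of this class, no correction is applied: the difference at B3LYP/def2-SVP is taken over at B3LYP-D3(BJ)/def2-SVP, and eight times out of ten that misses by 1.2 kcal/mol or less; in 89 of the 101 ranked pairs the lower member stays the same; one reaction energy alone shifts by 7.2 kcal/mol in the median, at least double the 0.6 kcal/mol of a difference; agreement between the two settings is counted; the accuracy of either level is a separate matter.

Carried over unchanged, this pair's difference would be off by 0.8 kcal/mol, within the 1.2 kcal/mol allowed; the methyl member stays the lower member, at B3LYP/def2-SVP and at B3LYP-D3(BJ)/def2-SVP.

How often such an estimate holds was counted on some computed cases of the class; for further cases it may hold less often.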